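`COc1ccc([C:9]#[N+:6][O-:2])cc1.Cl[CH:5]=[CH2:8]>>COc1ccc([C:9]2=[N:6][O:2][C@H:5](Cl)[CH2:8]2)cc1`

`COc1ccccc1[C:9]#[N+:6][O-:2].Cl[CH:5]=[CH2:8]>>COc1ccccc1[C:9]1=[N:6][O:2][C@@H:5](Cl)[CH2:8]1`

The two reactions shown share their class: either one, taken from left to right as drawn, is a 1,3-dipolar cycloaddition of a nitrile oxide to an alkene.

Both reactions share one partner and one set of labelled reacting atoms. In the 4-methoxyphenyl member and the 2-methoxyphenyl member alike, the left-hand side holds two separate molecules: a nitrile oxide with the chain C9, N6, O2, and chloroethene, with chlorine on C5 and C8 as its methylene end. The right-hand side of each holds one molecule, built around a five-membered ring of C9, N6, O2, C5 and C8. This right-hand side has two bonds that the left-hand side lacks: C9-C8 forms, and O2-C5 forms. C8-C5 drops to a single bond. C9-N6, a triple bond on the left-hand side, is a double bond on the right-hand side, and the formal charges on N6 and O2 are gone. The one group that is changed is the group on C9, an atom whose bonds change, and it stands there on both sides of each reaction. It is a phenyl ring that bears a methoxy group. In the 4-methoxyphenyl member the methoxy group stands on the ring carbon four bonds from C9. In the 2-methoxyphenyl member it stands on a ring carbon two bonds from C9, next to the ring carbon bonded to C9.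

A reaction energy is, for both members, the difference between the separate, relaxed molecules of the two sides, left-hand side subtracted from right-hand side; reaction energies are ranked with their signs, the more negative being the lower, and not ranked at 1.0 kcal/mol or less apart; the four reaction energies are electronic energies, computed for the gas phase; the structures of reactants and products were optimised once, at B3LYP-D3(BJ)/def2-SVP, and both levels use them.

Taken at B3LYP-D3(BJ)/def2-SVP, the reaction energy is -46.5 kcal/mol in the 4-methoxyphenyl member's case and -46.0 kcal/mol in the 2-methoxyphenyl member's; the two differ by 0.5 kcal/mol: too close to call.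

At B3LYP-D3(BJ)/def2-TZVP the 4-methoxyphenyl member shows a reaction energy of -42.5 kcal/mol, the 2-methoxyphenyl member one of -41.4 kcal/mol; the 4-methoxyphenyl member's reaction energy is the lower of the two, by 1.1 kcal/mol.

The difference, the 2-methoxyphenyl member's reaction energy less the 4-methoxyphenyl member's, is what a formal exchange would cost or give: the 2-methoxyphenyl member's reaction forwards together with the 4-methoxyphenyl member's backwards.

The shifts from B3LYP-D3(BJ)/def2-SVP to B3LYP-D3(BJ)/def2-TZVP are +4.0 kcal/mol (the 4-methoxyphenyl member) and +4.6 kcal/mol (the 2-methoxyphenyl member): the difference goes from +0.5 kcal/mol to +1.1 kcal/mol, a change of 0.6 kcal/mol.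

From 961 reactions of this class 865 pairs were formed and counted: a pair's difference changes by a median of 0.5 kcal/mol, against 4.4 kcal/mol for a reaction energy alone, both as sizes; in eight pairs out of ten the change is 0.9 kcal/mol or less; a lower member can be named at B3LYP-D3(BJ)/def2-SVP in 624 pairs: at B3LYP-D3(BJ)/def2-TZVP the same member is lower in 541, the other in none, and the call is too close in 83; this pair was itself counted.

On a further pair from this class, no correction is applied: the difference at B3LYP-D3(BJ)/def2-SVP is taken over at B3LYP-D3(BJ)/def2-TZVP, and eight times out of ten that misses by 0.9 kcal/mol or less; the ranking is kept in 541 of 624 ranked pairs; for a single reaction energy the median shift is 4.4 kcal/mol, two times the difference's 0.5 kcal/mol or more; what is measured is the change of level, not the error of either level.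

In this pair the difference changes by 0.6 kcal/mol, within the rule's 0.9 kcal/mol; at B3LYP-D3(BJ)/def2-SVP no lower member can be named, while at B3LYP-D3(BJ)/def2-TZVP the 4-methoxyphenyl member lies lower.

How often such an estimate holds was counted on some computed cases of the class; for further cases it may hold less often.

B3LYP-D3(BJ)/def2-TZVP puts the reaction energies too high: on the same geometries ωB97M-V/def2-TZVP gives -52.9 kcal/mol for the 4-methoxyphenyl member and -52.2 kcal/mol for the 2-methoxyphenyl member.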